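Start with the molecule on the board: `C[Si](C)(C)O/[CH:3]=[CH:9]/[O:8][CH2:7]/[CH:4]=[CH:6]\C`. What sits on the reacting atoms? C3 carries a trimethylsilyloxy group through its oxygen and is double-bonded to C9, and C9 carries O8. O8 is tied to the methylene carbon C7, C7 is tied to C4, and C4 is double-bonded to C6, which bears a methyl group. You can also read the double-bond geometry as drawn: the silyloxy group and O8 stand trans across C3-C9, while the methyl group and C7 stand cis across C4-C6.

What has to happen? C3-C6 forms and O8-C7 breaks. C3-C9 and C4-C6 each drop to a single bond, while C9-O8 and C7-C4 each rise to a double bond. You end up with an aldehyde whose neighbouring carbons C3 and C6 are both stereocentres.

Where is the fork, then? Both paths make and break the same bonds, and they go by the shape of the ring of six atoms at the transition state. The chair path leads to `[CH2:7]=[CH:4][C@@H:6](C)[C@H:3]([CH:9]=[O:8])O[Si](C)(C)C`, and the boat path leads to `[CH2:7]=[CH:4][C@H:6](C)[C@H:3]([CH:9]=[O:8])O[Si](C)(C)C`. The two products differ in their configuration at C6.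

What could you say from the structures alone? The forecaster reasoned that a chair should give a staggered loop of six atoms. It argued that a boat would force eclipsing along the forming bond. It reasoned that the cis methyl on C6 would have to go pseudo-axial in the chair, and it judged that this penalty would erode the advantage of the chair. The trans silyloxy group was thought to lower both barriers about equally. The forecaster expected that the chair path would still have the lower barrier, and that the methyl penalty would reduce the gap.

Time to bring in the calculation. Here the level is ωB97M-V/def2-TZVP//B3LYP-D3(BJ)/def2-SVP in the gas phase, energies are told in electronic energy and a barrier is measured from the reactant at its lowest located minimum, save where something else is named. Take the order of the two barriers: the blind forecast that the chair path would have the lower barrier holds: the barrier in electronic energy above the reactant at its lowest located minimum at ωB97M-V/def2-TZVP//B3LYP-D3(BJ)/def2-SVP in the gas phase on the boat path, 33.8 kcal/mol, is higher than that on the chair path, 28.7 kcal/mol. The blind forecast of 3.0 kcal/mol for the gap by which the chair path would lie below the other, both barriers taken in electronic energy above the reactant at its lowest located minimum at ωB97M-V/def2-TZVP//B3LYP-D3(BJ)/def2-SVP in the gas phase, came out 2.1 kcal/mol too small.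

How do the two transition states look? Take the chair, where the saddle point shows lengths of 2.42 Å for C3-C6 and 1.99 Å for O8-C7 at the chair transition state. To read the progress of these bonds, note that by bond order is meant the Wiberg bond order in the IAO basis, at B3LYP-D3(BJ)/def2-SVP. O8-C7 has covered 59% of the way to its product bond order at the chair transition state, and at the chair transition state, C3-C6 is less advanced than O8-C7. Now turn to the boat, which shows lengths of 2.56 Å for C3-C6 and 2.07 Å for O8-C7 at the boat transition state. O8-C7 has covered 64% of the way to its product bond order, and O8-C7 is further along than C3-C6 at the boat transition state. Where do these saddle points sit along the path? The transition state is central in both paths.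

What of the fork? The chair path is favoured over the boat path, of the paths computed: the barrier in electronic energy above the reactant at its lowest located minimum at ωB97M-V/def2-TZVP//B3LYP-D3(BJ)/def2-SVP in the gas phase of the boat path lies 5.1 kcal/mol above that of the chair path.

And the forming bond, taken by its bond order? The share of its change in bond order that C3-C6 has made at the chair transition state, 27%, and that at the boat transition state, 23%, are about the same. What about the two products? The reaction energy in electronic energy between the reactant and the product, each at its lowest located minimum at ωB97M-V/def2-TZVP//B3LYP-D3(BJ)/def2-SVP in the gas phase on the boat path, -21.6 kcal/mol, is lower than that on the chair path, -20.3 kcal/mol. Beside the barriers you have seen stands a second pair: the barrier in electronic energy above the reactant at its lowest located minimum at B3LYP-D3(BJ)/def2-SVP in the gas phase on the boat path, 26.1 kcal/mol, is higher than that on the chair path, 21.9 kcal/mol.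

Does the C3-C6 distance at the transition state go along with the barrier here?

In this pair the lower barrier in electronic energy above the reactant at its lowest located minimum at ωB97M-V/def2-TZVP//B3LYP-D3(BJ)/def2-SVP in the gas phase goes with the shorter C3-C6 distance at the transition state.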